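As drawn in `[H]/N=[C:9](/[N:3](C)[C:5](C)=O)[CH:1](C)C>>C[C:5](=O)[CH:1](C)C.C[N:3]=[C:9]=N`, C9 carries a doubly bonded imino group, the isopropyl group through its methine carbon C1, and the nitrogen N3, and N3 in turn carries a methyl group and the acetyl carbon C5. In this step, as in every member of its class, a carbon-carbon bond forms, a carbon-carbon bond breaks, a carbon-nitrogen bond breaks and a carbon-nitrogen single bond becomes a double bond; the members are steps that start from one molecule, all from two public data sets and recomputed here. For the class it counts which bonds change and which of them share an atom, nothing else in the molecule; no member has more than 10 non-hydrogen atoms. The reactant `[H]/N=[C:9](\[CH:1](C)C)[N:3](C)[C:5](C)=O` is an open-chain acylated amidine. C5 is a carbonyl carbon: it bears a doubly bonded oxygen and a methyl group, and its remaining neighbour is N3. C1 bears one hydrogen and two methyl groups, and its remaining neighbour is C9. N3 stands between the carbons C5 and C9, which places the four reacting atoms along an open chain that runs C1, C9, N3, C5, with C1 and C5 at its two ends. The new bond C1-C5 joins those two ends. C1-C9 breaks and N3-C5 breaks, so the one molecule comes apart into two. At the saddle point the reacting atoms C1, C5, N3 and C9 form a ring of four atoms. One product is the ketone `C[C:5](=O)[CH:1](C)C`, in which the carbonyl carbon C5 now bears C1 where it bore N3. The other is the carbodiimide `C[N:3]=[C:9]=N`: N3-C9 rises to a double bond, C9 now bears two doubly bonded nitrogens and no carbon, and N3 bears its methyl group and C9 alone. Gas phase, electronic energies, barriers from the minimum at the reactant end of the path; the geometries come from B3LYP-D3(BJ)/def2-SVP. From B3LYP/def2-SVP to B3LYP-D3(BJ)/def2-SVP this step's barrier goes from 87.5 kcal/mol to 86.9 kcal/mol: by -0.6 kcal/mol. Eight of ten of the 162 steps of its class computed alike show a move between -1.7 kcal/mol and +0.2 kcal/mol, with a median of -0.6 kcal/mol: this step lies inside that span. The class's median move, -0.6 kcal/mol, is smaller than the allowance: on a next step of this class computed alike it is the allowance that counts: 1.1 kcal/mol around the barrier at B3LYP/def2-SVP with the median added, as in eight of ten or more of these steps. With nothing added this step's barriers at B3LYP/def2-SVP and at B3LYP-D3(BJ)/def2-SVP lie 0.6 kcal/mol apart; once the median is added the distance is 0.0 kcal/mol (the sum: 86.9 kcal/mol): within the allowance. The 162 steps counted include this step.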